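I start with the drawing. The isopropyl member runs as `Brc1ccc([CH2:4][OH:5])cc1.CC(C)[CH:9]=[O:2]>>Brc1ccc([CH:4]=[O:5])cc1.CC(C)[CH2:9][OH:2]`. The methyl member runs as `Brc1ccc([CH2:4][OH:5])cc1.C[CH:9]=[O:2]>>Brc1ccc([CH:4]=[O:5])cc1.C[CH2:9][OH:2]`. The alcohol `[OH:5][CH2:4]c1ccc(Br)cc1` is the same in both. I read its reacting atoms: C4 carries H4 and the bromophenyl ring, and O5 carries H5. The aldehyde is what differs. C9 carries an isopropyl group in `CC(C)[CH:9]=[O:2]` and a methyl group in `C[CH:9]=[O:2]`. I fix that: the one change stands directly on a reacting atom. H4-C9 forms at that atom, and H5-O2 forms at the oxygen beside it. H4-C4 and O5-H5 break. C4-O5 rises to a double bond. C9-O2 drops to a single bond.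

What would one expect from these structures? The forecaster reasoned that a branched group would be a somewhat stronger electron donor toward the carbonyl than a methyl group. It reasoned that C9 would then be a slightly less willing acceptor of the incoming H4. It pictured the aryl ring of the alcohol and the group on C9 forced close together in a tight cyclic transition state. It expected the isopropyl group to add to the cost of reaching that compact geometry. It expected the isopropyl group to stabilise the starting aldehyde slightly as well. It concluded that the methyl member would have the lower barrier. It expected the gap to fall outside what it would call the same.

Energies are given in electronic energy at ωB97M-V/def2-TZVP//B3LYP-D3(BJ)/def2-SVP in the gas phase, unless something else is named, and a barrier is counted from the separated molecules. On direction, the blind forecast that the methyl member would have the lower barrier does not hold: the barrier in electronic energy above the separated molecules at ωB97M-V/def2-TZVP//B3LYP-D3(BJ)/def2-SVP in the gas phase for the isopropyl member, 25.4 kcal/mol, is lower than that for the methyl member, 26.7 kcal/mol. The blind forecast of 1.5 kcal/mol for the gap by which the methyl member would lie below the other, both barriers taken in electronic energy above the separated molecules at ωB97M-V/def2-TZVP//B3LYP-D3(BJ)/def2-SVP in the gas phase, came out 2.8 kcal/mol too large. I now set the two members side by side. The barrier in electronic energy above the separated molecules at ωB97M-V/def2-TZVP//B3LYP-D3(BJ)/def2-SVP in the gas phase of the isopropyl member lies 1.3 kcal/mol below that of the methyl member.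

Next come the transition states, one member at a time. By bond order is meant the Wiberg bond order in the IAO basis, by charge the IAO charge, at B3LYP-D3(BJ)/def2-SVP. The changed group stands on C9. I ask about H4 next, the atom that moves onto C9. H4-C4 and H4-C9 are about equally far along at the transition state of the isopropyl member. I turn to the other hydrogen, H5, moving between O5 and O2. H5-O2 and O5-H5 are about equally far along at the transition state of the isopropyl member. Now the methyl member, with all four bonds in view. H4-C9, H5-O2, H4-C4 and O5-H5 are about equally far along at the transition state of the methyl member. Where on the path does each saddle point sit? The transition state is central in both members. I go through distances and charges member against member. The two members are about the same in the H4-C9 distance, the H5-O2 distance, the H4-C4 distance, the O5-H5 distance, the charge on H4, the charge on C4, the charge on O5, the charge on H5, the charge on C9 and the charge on O2, all at the transition state.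

I go on to where the step ends. The reaction energy in electronic energy between the separate, relaxed molecules of the two sides at ωB97M-V/def2-TZVP//B3LYP-D3(BJ)/def2-SVP in the gas phase for the methyl member, -1.9 kcal/mol, and that for the isopropyl member, -2.1 kcal/mol, are about the same. One comparison of barriers remains. The barrier in electronic energy above the separated molecules at B3LYP-D3(BJ)/def2-SVP in the gas phase for the isopropyl member, 16.3 kcal/mol, is lower than that for the methyl member, 17.4 kcal/mol.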